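Which bonds change in the step `C[S@:5](=[N:8]S(=O)(=O)CC#N)[C:1](C)(C)[CH3:6]>>C[S:5][NH:8]S(=O)(=O)CC#N.C[C:1](C)=[CH2:6]`, what stands on each side, and how does this step stand in its class?

The bond to make is H6-N8, and the bonds to break are H6-C6 and C1-S5. As drawn, from left to right, this step is a syn elimination of a sulfilimine over five centres, the nitrogen taking the beta hydrogen, giving an alkene and a sulfenamide.

The left side is one molecule, the sulfilimine `C[S@:5](=[N:8]S(=O)(=O)CC#N)[C:1](C)(C)[CH3:6]`. Its sulfur, S5, carries a methyl group and C1 and is drawn with a double bond to N8; the drawing marks S5 as a stereocentre. N8 bears a sulfonyl group, whose sulfur carries a methylene group joined to a cyano group. C1 carries two methyl groups and C6, a third methyl carbon, and H6 is one of the three hydrogens on C6.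

The right side has two molecules. One is the sulfenamide `C[S:5][NH:8]S(=O)(=O)CC#N`, in which S5 has two neighbours, a methyl carbon and N8, and the sulfur-nitrogen bond is drawn single. N8 has three neighbours here: S5, the sulfonyl sulfur and the former H6, which passes from C6 to N8. The other is the alkene `[CH2:6]=[C:1](C)C`, in which C6-C1 rises to a double bond. In this alkene, C1 carries two methyl groups and C6 is a methylene end.

Each reaction energy is taken between the separate, relaxed molecules of the two sides; the comparison is of electronic energies in the gas phase; the two levels differ in how the energy is computed, not in the structures: the geometries are those of B3LYP-D3(BJ)/def2-SVP. This step's reaction energy is 4.9 kcal/mol at B3LYP-D3(BJ)/def2-SVP and 7.7 kcal/mol at B3LYP-D3(BJ)/def2-TZVP; the shift is +2.8 kcal/mol. In this class, with 95 steps counted, the median shift is +3.6 kcal/mol, with eight of ten between +2.5 kcal/mol and +4.8 kcal/mol; this step, one of those counted, lies inside that span. On a further step of the class, the class's rule gives that step's reaction energy at B3LYP-D3(BJ)/def2-TZVP as the one at B3LYP-D3(BJ)/def2-SVP plus 3.6 kcal/mol; 1.2 kcal/mol is the margin (how far that span reaches from its median); the margin tells how well the one level can stand in for the other in this class, not how accurate either is. Worked on this step, 4.9 kcal/mol plus 3.6 kcal/mol makes 8.5 kcal/mol; the calculation at B3LYP-D3(BJ)/def2-TZVP has 7.7 kcal/mol, 0.8 kcal/mol away, inside the margin; the rule aside, 2.8 kcal/mol separates the value at B3LYP-D3(BJ)/def2-SVP from the value at B3LYP-D3(BJ)/def2-TZVP.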